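In `[N-:4]=[N+:5]=[O:7].O=C1C=CC(=O)N1C[CH:2]=[CH2:9]>>O=C1C=CC(=O)N1C[C@@H:2]1[N:4]=[N:5][O:7][CH2:9]1` the bonds to be made are O7-C9 and N4-C2, and what gives way is a double bond in each partner: O7-N5 drops to a single bond and C9-C2 drops to a single bond. The step drawn here, read from left to right, is a 1,3-dipolar cycloaddition of nitrous oxide to an alkene.

What are the two molecules? Nitrous oxide, `[N-:4]=[N+:5]=[O:7]`, is an open chain of three atoms, N4, N5 and O7, with N5 in the middle; as drawn, N4 bears the negative formal charge and N5 the positive one. The other partner, `[CH2:9]=[CH:2]CN1C(=O)C=CC1=O`, has a five-membered imide ring, and a methylene group joins the ring nitrogen to C2. C2 bears one hydrogen and is double-bonded to C9, the terminal methylene carbon.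

Which end meets which? The oxygen end of the chain, O7, bonds to the terminal carbon C9, and the nitrogen end, N4, bonds to C2, the carbon that carries the substituent.

What is new in the product, `O=C1C=CC(=O)N1C[C@H:2]1[CH2:9][O:7][N:5]=[N:4]1`? It has a five-membered ring of C2, N4, N5, O7 and C9, in which C2 now bears N4 beside its substituent and C9 now bears O7; both formal charges are gone.

Counted from the separated molecules: electronic energies, gas phase, geometries from B3LYP-D3(BJ)/def2-SVP throughout. From B3LYP-D3(BJ)/def2-SVP to B3LYP-D3(BJ)/def2-TZVP this step's barrier goes from 23.5 kcal/mol to 27.1 kcal/mol: by +3.6 kcal/mol. The moves of 284 steps computed alike in its class have the median +3.4 kcal/mol; eight of ten are found in the span from +3.0 kcal/mol to +4.0 kcal/mol: this step lies inside that span. In eight of ten or more of these steps the class's median, added to the barrier at B3LYP-D3(BJ)/def2-SVP, gave the barrier at B3LYP-D3(BJ)/def2-TZVP to within 0.6 kcal/mol: on a next step of the class computed alike allow for that much. With nothing added this step's barriers at B3LYP-D3(BJ)/def2-SVP and at B3LYP-D3(BJ)/def2-TZVP lie 3.6 kcal/mol apart; once the median is added the distance is 0.2 kcal/mol (the sum: 26.9 kcal/mol): within the allowance. This step belongs to the 284 steps counted.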